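The question: what happens, bond by bond, in the step `C1C[C:5](=[O+:8][O-:4])C1.Clc1ccccc1C[SH:2]>>Clc1ccccc1C[S:2][C:5]1([O:8][OH:4])CCC1`, and how high is its barrier?

C5-S2 and O4-H2 have to form and S2-H2 has to break, and C5-O8 drops to a single bond. The step drawn here, read from left to right, is an addition of the S-H bond of a single thiol molecule across a carbonyl oxide, computed in the gas phase. Partner A is `[O-:4][O+:8]=[C:5]1CCC1`, which bears O4, C5 and O8, and partner B is `[SH:2]Cc1ccccc1Cl`, which bears S2 and H2.

Partner A carries a four-membered carbon ring. One ring carbon, C5, bears O8, and O8 bears O4, the end oxygen with the formal negative charge. In partner B, S2 stands on a methylene group, and that group stands on a benzene ring with a chlorine on the neighbouring ring carbon. So H2 passes from S2 to O4, and S2 binds C5. Does this happen in one passage, or through an intermediate? The path has a single stage, and the saddle point has a single imaginary frequency of 372i cm-1.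

What does the structure look like there? The optimised geometry has 2.69 Å for C5-S2 and 1.49 Å for O4-H2 and 1.48 Å for S2-H2 at the transition state. Against these stand S2-H2 at 1.38 Å at the reactant end of the path, C5-S2 at 1.85 Å at the product end of the path and O4-H2 at 0.98 Å.

By bond order is meant the Wiberg bond order in the IAO basis, by charge the IAO charge, at B3LYP-D3(BJ)/def2-SVP. How far has each bond come, and where between reactant and product does the saddle point lie? On average the three forming and breaking bonds stand at 22% of their change in bond order at the transition state, and the saddle point is early. Along the path O4-H2 and S2-H2 change together. The drawn double bond stands at a bond order of 1.42 for C5-O8 at the transition state. Which atoms move in the imaginary mode? Of the stretching of the three forming and breaking bonds in the imaginary mode, O4-H2 makes up 70%. Does charge pass from one partner to the other? The two carry a net charge of 0.01 e on partner A at the transition state and a net charge of -0.01 e on partner B at the transition state.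

How high is the barrier? Unless something else is named, barriers are counted from the separated molecules and given in enthalpy, in the gas phase, at ωB97M-V/def2-TZVP//B3LYP-D3(BJ)/def2-SVP. The step has a barrier that comes to -8.1 kcal/mol above the separated molecules, in enthalpy at ωB97M-V/def2-TZVP//B3LYP-D3(BJ)/def2-SVP in the gas phase. The same saddle point has a barrier that comes to 2.8 kcal/mol above the complex of the two partners, in enthalpy at ωB97M-V/def2-TZVP//B3LYP-D3(BJ)/def2-SVP in the gas phase. The separated molecules first bind to a complex that lies 10.9 kcal/mol below them; the saddle point lies above that complex and below the separated molecules: hence the minus sign.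

What does it cost to bend each partner into shape? The electronic distortion energy of partner A at B3LYP-D3(BJ)/def2-SVP in the gas phase, 6.4 kcal/mol, is larger than that of partner B, 4.8 kcal/mol. Against this stands an electronic interaction energy of -25.4 kcal/mol between the two distorted partners at the transition state at B3LYP-D3(BJ)/def2-SVP in the gas phase.

Where does the step end? The product `OOC1(SCc2ccccc2Cl)CCC1` comes with a reaction energy of -47.1 kcal/mol between the separate, relaxed molecules of the two sides, in enthalpy at ωB97M-V/def2-TZVP//B3LYP-D3(BJ)/def2-SVP in the gas phase.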